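I read the drawing first: `C[N:3]=[C:9]=NC(F)(F)F.C[C:8](=[O:4])[OH:6]>>C[NH:3]/[C:9](=N/C(F)(F)F)[O:4][C:8](C)=[O:6]`. N3 carries a methyl group. C9 sits between N3 and a second nitrogen, and that nitrogen bears a trifluoromethyl group. On the other partner, C8 carries a methyl group and is bonded to both O4 and O6. H6 sits on O6. I commit to the bond changes now. C9-O4 forms, N3-H6 forms, and O6-H6 breaks. As drawn, N3-C9 drops to a single bond, O4-C8 drops to a single bond, and C8-O6 rises to a double bond.

The step drawn here, read from left to right, is an addition of a carboxylic acid to a carbodiimide over a ring of six, giving the O-acylisourea.

What should this cost? The forecaster pictured one cyclic arrangement with proton transfer and carbon-oxygen bond formation occurring together. It reasoned that such a cycle would keep the barrier from being very low. The forecaster argued that the trifluoromethyl group should make C9 more electrophilic and ease the attack by O4. And the energy of the whole step? The forecaster reasoned that a cumulated double bond would be traded for a carbon-oxygen single bond and a carbon-nitrogen double bond. It expected a clearly exothermic step, with the drop moderated by counting from a complex.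

Now I need an energy. What follows is electronic energy at ωB97M-V/def2-TZVP on geometries from B3LYP-D3(BJ)/def2-SVP in the gas phase wherever nothing else is named, with each barrier counted from the complex of the two partners. The calculation gives a barrier in electronic energy above the complex of the two partners at ωB97M-V/def2-TZVP//B3LYP-D3(BJ)/def2-SVP in the gas phase that comes to 15.2 kcal/mol. The blind forecast of 20.0 kcal/mol for the barrier in electronic energy above the complex of the two partners at ωB97M-V/def2-TZVP//B3LYP-D3(BJ)/def2-SVP in the gas phase came out 4.8 kcal/mol too high.

I change the kind of energy next, one move at a time. With zero-point energy added, I write down a barrier in electronic energy with zero-point energy above the complex of the two partners at ωB97M-V/def2-TZVP//B3LYP-D3(BJ)/def2-SVP in the gas phase that comes to 13.7 kcal/mol. Going from electronic energy to electronic energy with zero-point energy at B3LYP-D3(BJ)/def2-SVP in the gas phase lowers the barrier, counted from the complex of the two partners, by 1.5 kcal/mol.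

Enthalpy comes next, and I note a barrier in enthalpy above the complex of the two partners at ωB97M-V/def2-TZVP//B3LYP-D3(BJ)/def2-SVP in the gas phase that comes to 12.8 kcal/mol. Going from electronic energy to enthalpy at B3LYP-D3(BJ)/def2-SVP in the gas phase lowers the barrier, counted from the complex of the two partners, by 2.4 kcal/mol.

The free energy of activation is the gap in free energy between the saddle point and the minimum it starts from. Here I land on a barrier in free energy (harmonic, 1 atm) above the complex of the two partners at ωB97M-V/def2-TZVP//B3LYP-D3(BJ)/def2-SVP in the gas phase that comes to 14.7 kcal/mol. Going from electronic energy to free energy (harmonic, 1 atm) at B3LYP-D3(BJ)/def2-SVP in the gas phase moves the barrier, counted from the complex of the two partners, by 0.5 kcal/mol, which counts as about the same.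

Now the low modes. I record a barrier in free energy (low modes after Grimme, 1 atm) above the complex of the two partners at ωB97M-V/def2-TZVP//B3LYP-D3(BJ)/def2-SVP in the gas phase that comes to 14.7 kcal/mol. Then the standard state, where I record a barrier in free energy (harmonic, 1 M) above the complex of the two partners at ωB97M-V/def2-TZVP//B3LYP-D3(BJ)/def2-SVP in the gas phase that comes to 14.7 kcal/mol and a barrier in free energy (low modes after Grimme, 1 M) above the complex of the two partners at ωB97M-V/def2-TZVP//B3LYP-D3(BJ)/def2-SVP in the gas phase that comes to 14.7 kcal/mol.

I keep the geometries and change the method. The barrier in electronic energy above the complex of the two partners in the gas phase, always with the saddle point and the minima on both sides as optimised at B3LYP-D3(BJ)/def2-SVP, comes to 12.9 kcal/mol at B3LYP-D3(BJ)/def2-SVP, 14.7 kcal/mol at B3LYP/6-31G(d), 15.4 kcal/mol at B3LYP-D3(BJ)/def2-TZVP, 16.4 kcal/mol at ωB97X-D/6-311+G(d,p) and 15.2 kcal/mol at ωB97M-V/def2-TZVP. I take the shifts one at a time. Going from B3LYP-D3(BJ)/def2-SVP to B3LYP/6-31G(d)//B3LYP-D3(BJ)/def2-SVP, in electronic energy in the gas phase, raises the barrier, counted from the complex of the two partners, by 1.8 kcal/mol. Going from B3LYP-D3(BJ)/def2-SVP to B3LYP-D3(BJ)/def2-TZVP//B3LYP-D3(BJ)/def2-SVP, in electronic energy in the gas phase, raises the barrier, counted from the complex of the two partners, by 2.5 kcal/mol. Going from B3LYP-D3(BJ)/def2-SVP to ωB97X-D/6-311+G(d,p)//B3LYP-D3(BJ)/def2-SVP, in electronic energy in the gas phase, raises the barrier, counted from the complex of the two partners, by 3.5 kcal/mol.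

The continuum models remain, and I go through them in turn. Going from the gas phase to a conductor-like polarizable continuum model of acetonitrile at B3LYP-D3(BJ)/def2-SVP, in electronic energy, raises the barrier, counted from the complex of the two partners, by 1.5 kcal/mol. Going from the gas phase to the SMD (solvation model based on density) continuum model of acetonitrile at B3LYP-D3(BJ)/def2-SVP, in electronic energy, raises the barrier, counted from the complex of the two partners, by 1.8 kcal/mol. Going from the gas phase to a conductor-like polarizable continuum model of toluene at B3LYP-D3(BJ)/def2-SVP, in electronic energy, moves the barrier, counted from the complex of the two partners, by 0.8 kcal/mol, which counts as about the same. Going from the gas phase to the SMD (solvation model based on density) continuum model of toluene at B3LYP-D3(BJ)/def2-SVP, in electronic energy, raises the barrier, counted from the complex of the two partners, by 1.5 kcal/mol.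

That leaves the far end of the path, the product. The calculation has a reaction energy of -16.0 kcal/mol in electronic energy between the minima at the two ends of the path at B3LYP-D3(BJ)/def2-SVP in the gas phase. I also find a reaction energy of -17.2 kcal/mol in electronic energy between the minima at the two ends of the path at ωB97M-V/def2-TZVP//B3LYP-D3(BJ)/def2-SVP in the gas phase. The blind forecast of -12.0 kcal/mol for the reaction energy in electronic energy between the minima at the two ends of the path at ωB97M-V/def2-TZVP//B3LYP-D3(BJ)/def2-SVP in the gas phase came out 5.2 kcal/mol too high.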